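`N#Cc1cccc(-[c:8]2[n:1][n:3][cH:11][n:9][n:4]2)c1.CO[C:7]#[CH:10]>>CO[C:7]1=[CH:10][C@H:11]2[N:3]=[N:1][C@:8]1(c1cccc(C#N)c1)[N:4]=[N:9]2`

`N#Cc1cccc(-[c:8]2[n:1][n:3][cH:11][n:9][n:4]2)c1.C[C:7]#[CH:10]>>C[C:7]1=[CH:10][C@@H:11]2[N:3]=[N:1][C@@:8]1(c1cccc(C#N)c1)[N:4]=[N:9]2`

The two reactions drawn here belong to one class: read from left to right, each is a Diels-Alder reaction of an azine with an alkyne.

The methoxy member and the methyl member share one azine, `N#Cc1cccc(-[c:8]2[n:1][n:3][cH:11][n:9][n:4]2)c1`: a six-membered ring that runs C8, N1, N3, C11, N9, N4, with two carbons and four nitrogens. C11 carries a hydrogen. C8 carries a benzene ring, and a cyano group stands meta to that link. The partner in each reaction is a terminal alkyne with its triple bond at C7-C10, and C10 carries a hydrogen. In both members two bonds form, C8-C7 and C11-C10, joining the two ring carbons of the azine to the two alkyne carbons. No bond breaks outright as drawn. C7-C10 drops to a double bond. C8-N1, C8-N4, N3-C11 and N9-C11 each drop to a single bond, while N1-N3 and N4-N9 each rise to a double bond. The one group that differs stands on C7, an atom at which a new bond forms: the methoxy member has a methoxy group, bonded through its oxygen, and the methyl member has a methyl group, bonded through its carbon. The products are `CO[C:7]1=[CH:10][C@H:11]2[N:3]=[N:1][C@:8]1(c1cccc(C#N)c1)[N:4]=[N:9]2` for the methoxy member and `C[C:7]1=[CH:10][C@H:11]2[N:9]=[N:4][C@:8]1(c1cccc(C#N)c1)[N:1]=[N:3]2` for the methyl member. Each is a bicycle with C8 and C11 as bridgeheads, linked by three two-atom bridges: N1-N3, N4-N9 and C7-C10, each a double bond. The varied group remains on C7, next to bridgehead C8 and its benzene ring.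

Which barrier is the lower is said only for gaps over 1.0 kcal/mol; every barrier below is an electronic energy at B3LYP-D3(BJ)/def2-SVP; no structure is optimised anew in the solvent model: the geometries are the gas-phase ones; the zero of both barriers is the separated molecules. In the gas phase the barrier is 9.9 kcal/mol for the methoxy member and 12.7 kcal/mol for the methyl member: the methoxy member has the lower barrier, by 2.8 kcal/mol. For the methoxy member the barrier in a conductor-like polarizable continuum model of acetonitrile is 8.7 kcal/mol, for the methyl member it is 12.5 kcal/mol: the methoxy member has the lower barrier, by 3.8 kcal/mol. The change from the gas phase to the conductor-like model of acetonitrile moves the methoxy member's barrier by -1.2 kcal/mol and the methyl member's by -0.2 kcal/mol; with its sign, as the methyl member's barrier less the methoxy member's, the gap reads +2.8 kcal/mol and then +3.8 kcal/mol: a move of 1.0 kcal/mol. For the 150 pairs counted in this class, which 119 reactions make up, 0.3 kcal/mol is the median size of a barrier's move and 0.4 kcal/mol that of a gap's; eight of ten gaps move by 0.9 kcal/mol or less; of the 74 pairs whose gap is called in the gas phase, the order in the conductor-like model of acetonitrile is the same in 52, the reverse in 1 and too close to call in 21; this pair is among those counted. Where a further pair of the class comes in, the gap in the gas phase stands for the gap in the conductor-like model of acetonitrile, give or take 0.9 kcal/mol in eight cases of ten; the barriers themselves move no further in this class: 0.3 kcal/mol in the median against 0.4 kcal/mol; how true the continuum model is lies outside these numbers. This pair's gap moves by 1.0 kcal/mol, beyond the allowance of 0.9 kcal/mol; the pair's order holds: the methoxy member has the lower barrier in the gas phase and in the conductor-like model of acetonitrile.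

How often such an estimate holds was counted on some computed cases of the class; for further cases it may hold less often.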